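In the reactant `C=C(C)[CH:6]([C-:4]=[NH2+:7])[NH2:9]`, C6 is a saturated carbon that bears one hydrogen, the amino nitrogen N9, an isopropenyl group and the carbon C4. C4 is drawn with a negative formal charge and a double bond to N7, which carries two hydrogens and a positive formal charge. C4 has no other neighbour.

Which bonds have to change to reach `C=C(C)[CH:6]=[C:4]([NH2:9])[NH2:7]`? In the product N9 sits on C4, and C6 keeps only its hydrogen, the isopropenyl group and C4. So the amino group moves from one carbon to the carbon next to it: C4-N9 forms and N9-C6 breaks. As drawn, C4-N7 drops to a single bond and C4-C6 rises to a double bond. The formal charges are gone, and the new double bond stands next to the one of the isopropenyl group.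

What shape does the saddle point take? At the saddle point N9 is held between both carbons, so C4, C6 and N9 form a ring of three atoms. C4-N7 lies outside that ring.

The saddle point and the minima on both sides of it were optimised at B3LYP-D3(BJ)/def2-SVP; every other level enters as a single point on those geometries. A convention is needed at this stage: what follows is electronic energy at B3LYP-D3(BJ)/def2-SVP in the gas phase wherever nothing else is named, with each barrier counted from the minimum at the reactant end of the path.

How high is the barrier of this amino shift, and what do the other levels give for it? For the barrier, with the saddle point and the minima on both sides kept as optimised at B3LYP-D3(BJ)/def2-SVP, the barrier in electronic energy above the minimum at the reactant end of the path in the gas phase comes to 39.0 kcal/mol at B3LYP-D3(BJ)/def2-SVP, 38.2 kcal/mol at B3LYP/def2-SVP, 42.6 kcal/mol at M06-2X/def2-TZVP and 43.9 kcal/mol at ωB97M-V/def2-TZVP.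

What does the dispersion term contribute at the geometry's own level? Here at B3LYP-D3(BJ)/def2-SVP, in electronic energy, the D3(BJ) dispersion term moves the barrier, counted from the minimum at the reactant end of the path, by 0.8 kcal/mol, which counts as about the same.

How does the energy of the product minimum compare with that of the reactant minimum? The geometry's own level yields a reaction energy in electronic energy between the minima at the two ends of the path at B3LYP-D3(BJ)/def2-SVP in the gas phase that comes to -48.9 kcal/mol. Leaving the dispersion term out yields a reaction energy in electronic energy between the minima at the two ends of the path at B3LYP/def2-SVP//B3LYP-D3(BJ)/def2-SVP in the gas phase that comes to -48.9 kcal/mol. The third level has a reaction energy in electronic energy between the minima at the two ends of the path at M06-2X/def2-TZVP//B3LYP-D3(BJ)/def2-SVP in the gas phase that comes to -46.6 kcal/mol. The fourth has a reaction energy in electronic energy between the minima at the two ends of the path at ωB97M-V/def2-TZVP//B3LYP-D3(BJ)/def2-SVP in the gas phase that comes to -44.3 kcal/mol.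

What remains is the size of each shift in the barrier against the geometry's own level, taken in the same order of levels. For the third level, going from B3LYP-D3(BJ)/def2-SVP to M06-2X/def2-TZVP//B3LYP-D3(BJ)/def2-SVP, in electronic energy in the gas phase, raises the barrier, counted from the minimum at the reactant end of the path, by 3.6 kcal/mol. For the fourth, going from B3LYP-D3(BJ)/def2-SVP to ωB97M-V/def2-TZVP//B3LYP-D3(BJ)/def2-SVP, in electronic energy in the gas phase, raises the barrier, counted from the minimum at the reactant end of the path, by 4.9 kcal/mol.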